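`COc1ccc([C:7](=[CH2:9])[CH2:4][O:1][C:5](OC)=[S:2])cc1>>COc1ccc([C:7]([CH2:9][S:2][C:5](OC)=[O:1])=[CH2:4])cc1`

`COc1cccc([C:7](=[CH2:9])[CH2:4][O:1][C:5](OC)=[S:2])c1>>COc1cccc([C:7]([CH2:9][S:2][C:5](OC)=[O:1])=[CH2:4])c1`

The two reactions shown share their class: either one, taken from left to right as drawn, is a [3,3] rearrangement of an O-allylic thiono compound to the S-allylic thiolo compound, drawn as one step.

The single change between the two structures is the place of the methoxy group on the phenyl ring bonded to C7. In the 4-methoxyphenyl member this group stands on the ring carbon opposite the carbon bonded to C7, three ring bonds from that carbon. In the 3-methoxyphenyl member it stands two ring bonds from that carbon. On both sides of both reactions C7 carries this ring, which places the varied group further off from an atom whose bonds change, neither on such an atom nor next to one. The left-hand side of each reaction holds the O-allylic thiono compound: the methylene carbon C4 is bonded to O1 and to C7, O1 is bonded to C5, C5 carries a second methoxy group and a double bond to S2, and C7 is double-bonded to the methylene carbon C9. The right-hand side holds the S-allylic thiolo compound. In both reactions S2-C9 forms and O1-C4 breaks. C5-O1 rises to a double bond, and so does C4-C7. S2-C5 drops to a single bond, and so does C7-C9.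

What is compared throughout is the electronic reaction energy in the gas phase; the structures of reactants and products were optimised once, at B3LYP-D3(BJ)/def2-SVP, and both levels use them; for both members the reaction energy is taken between the reactant and the product, each at its lowest located minimum, right-hand side less left-hand side; reaction energies are ranked with their signs, the more negative being the lower, and not ranked at 1.0 kcal/mol or less apart.

Taken at M06-2X/def2-TZVP, the reaction energy is -14.5 kcal/mol in the 4-methoxyphenyl member's case and -16.0 kcal/mol in the 3-methoxyphenyl member's; the two differ by 1.5 kcal/mol, with the 3-methoxyphenyl member the lower.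

The reaction energies at ωB97M-V/def2-TZVP are -16.6 kcal/mol (the 4-methoxyphenyl member) and -17.5 kcal/mol (the 3-methoxyphenyl member); with a difference of 0.9 kcal/mol no lower member is named.

The difference, the 3-methoxyphenyl member's reaction energy less the 4-methoxyphenyl member's, is itself a reaction energy: that of a formal exchange, the 3-methoxyphenyl member's reaction run forwards and the 4-methoxyphenyl member's run backwards.

The step from M06-2X/def2-TZVP to ωB97M-V/def2-TZVP changes the reaction energy of the 4-methoxyphenyl member by -2.1 kcal/mol and that of the 3-methoxyphenyl member by -1.5 kcal/mol; with its sign, the difference is -1.5 kcal/mol before and -0.9 kcal/mol after the change, 0.6 kcal/mol apart.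

From 121 reactions of this class 143 pairs were formed and counted: one reaction energy shifts by 1.6 kcal/mol and a pair's difference by 0.2 kcal/mol (median sizes); in eight pairs out of ten the difference changes by 0.5 kcal/mol at most; a lower member is named at M06-2X/def2-TZVP in 70 pairs; at ωB97M-V/def2-TZVP that member stays lower in 55, gives way in none, and the call is too close in 15; this pair was itself counted.

For one more pair from the class, the difference at M06-2X/def2-TZVP serves as the estimate at ωB97M-V/def2-TZVP, to within 0.5 kcal/mol eight times out of ten; the lower member stays the lower in 55 of 70 pairs that can be ranked; the 0.2 kcal/mol of a difference compares with 1.6 kcal/mol for a reaction energy on its own: at least double; what is measured is the change of level, not the error of either level.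

This pair: a change of 0.6 kcal/mol in the difference, outside the 0.5 kcal/mol that covers eight pairs in ten; and a ranking is possible at M06-2X/def2-TZVP (the 3-methoxyphenyl member lower) but not at ωB97M-V/def2-TZVP.

How often such an estimate holds was counted on some computed cases of the class; for further cases it may hold less often.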